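The question: what does the step `N(=C1\N(C(=O)C(S1)=O)NC(=O)c1ccncc1)/C[CH:7]=[CH2:1].c1cc([C:8]#[N+:9][O-:3])ccc1F>>c1c([C:8]2[CH2:1][C@@H:7]([O:3][N:9]=2)C/N=C2\SC(C(=O)N2NC(c2ccncc2)=O)=O)ccc(F)c1` do to the bonds of its reacting atoms, and how high is its barrier?

C1-C8 and C7-O3 have to form, and C1-C7 turns into a single bond. This is a cycloaddition of a nitrile oxide to a terminal alkene. C1 is the terminal methylene carbon of the substrate, and C7 is its neighbour. C7 carries a methylene group that joins it to a nitrogen double-bonded to a ring. That ring has five members and holds sulfur, nitrogen and two carbonyl groups, and its nitrogen bears a side chain ending in a pyridine ring. In the fluorophenyl nitrile oxide, C8 bears the fluorophenyl ring and is triple-bonded to N9, which has a formal positive charge. O3 sits on N9 and has a formal negative charge. In the product, C1, C7, C8, N9 and O3 make up one ring, with C8-N9 drawn as a double bond. Behind both geometries and energies stands OrbMol v2, a neural network potential. The potential aims to copy ωB97M-V with def2-TZVPD. Geometries and energies both carry a correction from a small network trained on similar steps at the potential's target DFT level.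

How far apart are C1 and C8, and C7 and O3, at the saddle point? The optimised structure has lengths of 2.11 Å for C1-C8 and 2.31 Å for C7-O3 at the saddle point. Beside these stand C1-C8 at 1.50 Å at the product end and C7-O3 at 1.44 Å at the end of the path.

What bond orders do the reacting atoms have at the saddle point? GFN2-xTB provided the Wiberg bond orders and the charges. The new bonds show a C1-C8 bond order of 0.30 at the transition state and a C7-O3 bond order of 0.20. Within the substrate stands a C1-C7 bond order of 1.67, and within the fluorophenyl nitrile oxide stand a C8-N9 bond order of 2.04 and an N9-O3 bond order of 1.38.

Which partner gives up charge? The substrate has given up electron density at the saddle point, and the fluorophenyl nitrile oxide has taken up electron density at the transition state.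

Now the height of the step. Barriers are counted from the partners' complex, in gas-phase electronic energy. The calculation returns a 22.7 kcal/mol barrier. For the whole step it finds an energy change of -43.4 kcal/mol, between the two end minima. The start is one located arrangement of the partners, in one conformer, which need not be the lowest.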